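In `COC(=O)[N-:2]/[N+:6](C)=[N:1]/C.[CH:5]#[CH:3]>>COC(=O)[N:2]1[N:6](C)[N:1](C)[CH:5]=[CH:3]1` the bonds to be made are N1-C5 and N2-C3, two new bonds between nitrogen and carbon. The other changes lie in bonds that stay: N1-N6 drops to a single bond, C5-C3 drops to a double bond, and N6-N2 is drawn single on both sides.

The step drawn here, read from left to right, is a 1,3-dipolar cycloaddition of an azimine to an alkyne.

What is the azimine as drawn? In `C/[N:1]=[N+:6](\C)[N-:2]C(=O)OC` three nitrogen atoms stand in an open chain, in the order N2, N6, N1. The central atom N6 carries a formal positive charge and N2 a formal negative charge, so the molecule as a whole is neutral. N6 is joined to N1 by a double bond and to N2 by a single bond.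

What stands on these three atoms? N2, one end of the chain, bears a methoxycarbonyl group, attached through its carbonyl carbon. N1, the other end, bears a methyl group. N6, between them, bears a methyl group as well. The two ends of the chain therefore carry different groups, and neither end carries a hydrogen.

What does the other molecule bring? The alkyne `[CH:5]#[CH:3]` has just two carbon atoms, C5 and C3, joined by a triple bond. Each of them bears one hydrogen and no other group. The labels say which carbon goes where: C5 meets N1, the end with the methyl group, and C3 meets N2, the end with the methoxycarbonyl group.

What is drawn on the right? The product `COC(=O)[N:2]1[CH:3]=[CH:5][N:1](C)[N:6]1C` is a five-membered ring of three adjacent nitrogen atoms and two carbon atoms, running N2, N6, N1, C5, C3 and back to N2. The formal charges are gone. All three groups stay where they stood: the methoxycarbonyl group on N2, a methyl group on N6 and a methyl group on N1. C5 and C3 each keep their hydrogen and are now joined by a double bond.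

What shape do the reacting atoms take between the two ends? At the saddle point N1, N6, N2, C3 and C5 form a ring of five atoms, closed by the two forming bonds N1-C5 and N2-C3.

How far a bond has come means the share that it has made of its change in Wiberg bond order between the path's two ends; energies are electronic, at B3LYP-D3(BJ)/def2-SVP, in the gas phase, counted from the complex of the two partners. The barrier comes to 16.9 kcal/mol, the reaction energy to -48.4 kcal/mol. The saddle point has N1-C5 at 2.13 Å (bond order 0.34) and N2-C3 at 2.20 Å (bond order 0.29).

At the saddle point the two forming bonds have come 30% of their way on the mean; its class, 158 steps computed alike, has a median of 30%, with eight of ten from 28% to 32%: this step lies inside that span. Up to a reaction energy of -51.5 kcal/mol, their median, these steps make up the more downhill half, with saddle points at a median of 29%; the other half at 30%: in this class the two halves do not part clearly; this step is of the less downhill half. Three classes, computed alike and ordered by their median reaction energies, each with that median and, behind it, the median of how far the bonds have come at its saddle points: this step's own class, 158 steps: -51.5 kcal/mol, 30%; 90 steps of the kind a Wolff rearrangement: -23.2 kcal/mol, 40%; 45 steps of the kind a loss of dihydrogen from a cyclohexa-1,4-diene to an arene: -3.4 kcal/mol, 47%. At the more reliable ωB97M-V/def2-TZVP the median reaction energy for the Wolff rearrangement would be about -33 kcal/mol in place of -23.2 kcal/mol.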